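In `CCO[C:3]1=[C:4](C)[N:9](c2ccccc2)[C:2](=[O:6])[C:7]1=[O:1]>>CCO[C:3](/[C:4](C)=[N:9]/c1ccccc1)=[C:7]=[O:1].[C-:2]#[O+:6]` two bonds have to break, N9-C2 and C2-C7, and no pair of atoms that is unbonded on the left is bonded on the right. Both breaking bonds end at C2, so this carbon leaves the ring and takes O6 with it as carbon monoxide, `[C-:2]#[O+:6]`. The reactant `CCO[C:3]1=[C:4](C)[N:9](c2ccccc2)[C:2](=[O:6])[C:7]1=[O:1]` is a ring of five atoms that runs N9, C2, C7, C3, C4 and back to N9. N9 bears the phenyl group, C4 the methyl group and C3 the ethoxy group, while C2 and C7 are neighbouring carbonyl carbons, with O6 on C2 and O1 on C7. C3 and C4 share the one carbon-carbon double bond of the ring. Take C2 away and both N9 and C7 are one bond short, and the four remaining ring atoms form an open chain from N9 through C4 and C3 to C7. The double bond between C3 and C4 settles both deficits: C3-C4 drops to a single bond, N9-C4 rises to a double bond and C7-C3 rises to a double bond. C2-O6, a double bond in the ring, rises to the triple bond of the departing carbon monoxide. The open product `CCO[C:3](=[C:7]=[O:1])/[C:4](C)=[N:9]/c1ccccc1` therefore has an imine at C4, with the phenyl group still on N9, and a ketene at C3 and C7, ending in O1. The ethoxy group stays on C3 and the methyl group stays on C4, and neither of them takes part in the bond changes as drawn. So one ring becomes two separate molecules, and all of the changes named here belong to a single saddle point on the computed path. How high does that saddle point stand?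

Energies are electronic, at B3LYP-D3(BJ)/def2-SVP; the barrier is counted from the minimum at the reactant end of the path; each number in a solvent rests on single points at the gas-phase geometries and is set against the gas phase; 0.5 kcal/mol or less counts as about the same. For this loss of carbon monoxide the calculation finds a barrier of 48.1 kcal/mol in the gas phase. Acetonitrile raises the barrier by 4.3 kcal/mol in the conductor-like model and raises it by 5.8 kcal/mol in SMD. Toluene raises the barrier by 2.3 kcal/mol in the conductor-like model and raises it by 3.9 kcal/mol in SMD. Acetonitrile leaves the barrier 2.0 kcal/mol above where toluene leaves it, both in the conductor-like model. By charge is meant the IAO charge. The labelled atoms are the ring atoms N9, C2, C7, C3 and C4 of the reactant as drawn and the carbonyl oxygens, O1 on C7 and O6 on C2; at them N9-C2 and C2-C7 break, N9-C4 and C7-C3 each rise to a double bond, C3-C4 drops to a single bond, and C2-O6 rises to the triple bond of carbon monoxide. At the transition state the labelled atoms bear 0.25 e less charge, signs aside, than at the reactant end of the path. In every 100 steps computed alike whose labelled atoms bear over 0.10 e less charge, signs aside, at the transition state, acetonitrile in the conductor-like model lowers the barrier in 31, raises it in 34 and leaves it about the same in 35: this step belongs to the 34 with the higher barrier; in SMD acetonitrile raises this step's barrier.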